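The bonds to be made in `c1csc([C:4]#[N+:8][O-:3])c1.C/[CH:2]=[CH:7]/Br>>C[C@H:2]1[C:4](c2cccs2)=[N:8][O:3][C@@H:7]1Br` are C4-C2 and O3-C7, and no bond is drawn as broken outright. As drawn, from left to right, this step is a 1,3-dipolar cycloaddition of a nitrile oxide to an alkene. In the nitrile oxide `[O-:3][N+:8]#[C:4]c1cccs1`, C4 carries the thiophene ring and is joined to N8 by a triple bond; N8 bears the positive formal charge, and O3, bonded to it, bears the negative one. In the alkene `C/[CH:2]=[CH:7]/Br`, C2 carries the methyl group, C7 carries the bromine, and a double bond joins the two. The product `C[C@H:2]1[C:4](c2cccs2)=[N:8][O:3][C@@H:7]1Br` holds C2, C4, N8, O3 and C7 in one five-membered ring. C2-C7 drops to a single bond, and C4-N8 is drawn as a double bond in the product.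

The saddle point and the minima on both sides were optimised at B3LYP-D3(BJ)/def2-SVP, and every other level discussed here is a single point on those structures. At the saddle point the reacting atoms form a ring of five atoms. How high does that saddle point stand, and what is the energy of the whole step? What part of the barrier belongs to the dispersion term, and what does a second functional give on the same structures?

As a convention, energies are given in electronic energy at B3LYP-D3(BJ)/def2-SVP in the gas phase and a barrier is counted from the separated molecules, unless something else is named. For the geometry's own level, the calculation finds an 11.1 kcal/mol barrier above the separated molecules, in electronic energy at B3LYP-D3(BJ)/def2-SVP in the gas phase. Beside it stands a -45.8 kcal/mol reaction energy between the separate, relaxed molecules of the two sides, in electronic energy at B3LYP-D3(BJ)/def2-SVP in the gas phase.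

The next level keeps the functional and the basis set of the geometry's own level and leaves out the dispersion term. Here the step carries a 19.7 kcal/mol barrier above the separated molecules, in electronic energy at B3LYP/def2-SVP//B3LYP-D3(BJ)/def2-SVP in the gas phase. With it comes a -37.7 kcal/mol reaction energy between the separate, relaxed molecules of the two sides, in electronic energy at B3LYP/def2-SVP//B3LYP-D3(BJ)/def2-SVP in the gas phase. At B3LYP-D3(BJ)/def2-SVP, in electronic energy, the D3(BJ) dispersion term lowers the barrier, counted from the separated molecules, by 8.6 kcal/mol.

The remaining level exchanges the functional and keeps both the dispersion term and the basis set. For this single point, the computed step has an 11.3 kcal/mol barrier above the separated molecules, in electronic energy at PBE0-D3(BJ)/def2-SVP//B3LYP-D3(BJ)/def2-SVP in the gas phase. Next comes a -51.5 kcal/mol reaction energy between the separate, relaxed molecules of the two sides, in electronic energy at PBE0-D3(BJ)/def2-SVP//B3LYP-D3(BJ)/def2-SVP in the gas phase. In electronic energy in the gas phase, the change from B3LYP-D3(BJ)/def2-SVP to PBE0-D3(BJ)/def2-SVP//B3LYP-D3(BJ)/def2-SVP moves the barrier, counted from the separated molecules, by 0.2 kcal/mol: the two values count as about the same.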